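The forecaster pictured a cycloaddition with inverted electron demand. I pin down the structures before going on. Partner A is `C[c:9]1[n:5][n:2][cH:3][n:1][n:6]1`, which bears N1, N2, C3, N5, N6 and C9, and partner B is `[CH2:8]=[CH:4]CCC`, which bears C4 and C8. Partner A is a ring of six atoms, four of them nitrogen. C3 bears a hydrogen and C9 bears the methyl group. In partner B, C8 is the terminal methylene end and C4 bears the propyl group. Two bonds form: C9-C4 and C3-C8. The alkene bond C4-C8 drops to a single bond. In the product, N5-N2 and N6-N1 are drawn as double bonds, and C9-N5, C9-N6, N1-C3 and N2-C3 are drawn as single bonds. That is the whole change I have to follow.

Now the forecaster's reasoning. The forecaster reasoned that the four nitrogens should drain density from the two ring carbons. The forecaster concluded that the ring should act as the diene, and that the alkene should supply the electron-rich two-atom partner. The forecaster expected the larger lobe of the alkene's donor orbital to sit on the terminal carbon. The forecaster therefore expected a short contact at C3-C8, between two unencumbered atoms. C9-C4 should be the longer contact, since it brings two substituted carbons together and the methyl and propyl groups should push against each other. The forecaster judged both substituents to be weak activators (mistakenly for the methyl, a donor that deactivates the ring when electron demand is inverted), and it reasoned that the reaction should sit in the ordinary range for its kind. The electronic cost should be moderate for an alkene with one alkyl group. Bringing two molecules together should add an entropic penalty, and that penalty should carry the free-energy barrier to the forecaster's figure. The forecaster reasoned that the forming bonds should stay clear of their final lengths while standing inside van der Waals contact. The forecaster concluded that the transition state should sit centrally along the path.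

Now I turn to the calculation. Does the path pause anywhere? The path has a single stage. I take the contact at the methylene end. The optimised saddle point has C3-C8 at 2.07 Å at the transition state. The forecast of 2.15 Å for C3-C8 came out 0.08 Å too long, which counts as a hit. Next is the contact between the two substituted carbons. Here the saddle point has C9-C4 at 2.24 Å. For this distance, the forecast of 2.40 Å for C9-C4 came out 0.16 Å too long. C3-C8 at the transition state, 2.07 Å, is shorter than C9-C4, 2.24 Å. The finished bonds give me the yardstick: C9-C4 at 1.57 Å at the product end of the path and C3-C8 at 1.55 Å.

Lengths alone leave me short of a measure of bonding. Here by bond order is meant the Wiberg bond order in the IAO basis, by charge the IAO charge, at B3LYP-D3(BJ)/def2-SVP. The saddle point carries a bond order of 0.32 for C9-C4 at the transition state and a bond order of 0.41 for C3-C8. Inside the ring I read a bond order of 1.61 for N6-N1 and a bond order of 1.59 for N5-N2. The alkene bond stands at a bond order of 1.49 for C4-C8. How far have the new bonds come? C9-C4 stands at 34% of its change in bond order, and C3-C8 stands at 43% of its change in bond order. On average the two forming bonds stand at 39% of their change in bond order. The blind forecast that the transition state would be central does not hold: the saddle point is early.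

Has charge moved between the partners? Partner A has taken up 0.14 e of charge at the transition state, and partner B has given up 0.14 e of charge at the transition state.

Now the energies. For these, the level is ωB97M-V/def2-TZVP//B3LYP-D3(BJ)/def2-SVP in the gas phase and the energies are given in free energy (harmonic, 1 atm), unless something else is named; a barrier is counted from the separated molecules. What does it cost to bring the partners into their saddle-point shapes? The 20.0 kcal/mol of electronic energy to distort partner A, the 9.8 kcal/mol of electronic energy to distort partner B and the electronic interaction energy of -20.6 kcal/mol between them add up to the barrier of 9.2 kcal/mol in electronic energy above the separated molecules at B3LYP-D3(BJ)/def2-SVP in the gas phase. Does a continuum medium move that climb? Going from the gas phase to a conductor-like polarizable continuum model of acetonitrile at B3LYP-D3(BJ)/def2-SVP, in electronic energy, lowers the barrier, counted from the separated molecules, by 1.1 kcal/mol. Going from the gas phase to the SMD (solvation model based on density) continuum model of toluene at B3LYP-D3(BJ)/def2-SVP, in electronic energy, raises the barrier, counted from the separated molecules, by 2.3 kcal/mol. The two ends of the step come next, and the calculation places them at a -6.8 kcal/mol reaction energy in free energy (harmonic, 1 atm) between the separate, relaxed molecules of the two sides at ωB97M-V/def2-TZVP//B3LYP-D3(BJ)/def2-SVP in the gas phase. One question remains: how high is the climb in free energy? With the saddle point and the minima on both sides kept as optimised at B3LYP-D3(BJ)/def2-SVP, the barrier in free energy (harmonic, 1 atm) above the separated molecules in the gas phase comes to 25.3 kcal/mol at B3LYP-D3(BJ)/def2-SVP, 28.4 kcal/mol at B3LYP-D3(BJ)/def2-TZVP, 25.0 kcal/mol at M06-2X/6-31G(d), 21.9 kcal/mol at PBE0-D3(BJ)/def2-SVP and 29.2 kcal/mol at ωB97M-V/def2-TZVP. The blind forecast of 29.0 kcal/mol for the barrier in free energy (harmonic, 1 atm) above the separated molecules at ωB97M-V/def2-TZVP//B3LYP-D3(BJ)/def2-SVP in the gas phase came out 0.2 kcal/mol too low, which counts as a hit.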